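To make and break in `COc1ccc(-[c:2]2[n:1][n:7][n:4](C)[n:6]2)cc1>>COc1ccc([C:2]#[N+:6][N-:4]C)cc1.[N:1]#[N:7]`: C2-N1 and N4-N7 have to break, while C2-N6 and N7-N1 are there from the start and end up drawn as triple bonds.

As drawn, from left to right, this step is a loss of dinitrogen from a 2,5-disubstituted tetrazole to a nitrile imine.

Notes for later, starting from the left side. The tetrazole is a ring of five atoms, one carbon and four nitrogens. Walking round it from the carbon gives C2, N1, N7, N4, N6 and back to C2. C2 is the one ring carbon, and it carries the para-methoxyphenyl group: a benzene ring with a methoxy group opposite the point of attachment. N4 carries the methyl group. N1, N7 and N6 carry no substituent at all. N6 is the atom between the two substituted positions, with C2 on one side and N4 on the other. N1 and N7 are the neighbouring pair on the opposite stretch of the ring.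

Now the two breaking bonds. Each has one substituted end and one bare end: C2 with its para-methoxyphenyl group in C2-N1, N4 with its methyl group in N4-N7. The bare ends, N1 and N7, are bonded to each other.

Cutting C2-N1 and N4-N7 opens the ring in two places and leaves two fragments. N1 and N7 go off as `[N:1]#[N:7]`, with N7-N1 drawn as the triple bond of dinitrogen. The chain of three atoms C2, N6 and N4 stays behind as `C[N-:4][N+:6]#[C:2]c1ccc(OC)cc1`. In that product the para-methoxyphenyl group is still on C2 and the methyl group is still on N4. The chain is drawn with a triple bond between C2 and N6, a positive formal charge on N6 and a negative formal charge on N4. The drawn reactant has no formal charges, and neither product carries a net charge.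

The questions for these notes: at the saddle point of this step, how far have C2-N1 and N4-N7 come, and where does this step stand among its like?

A bond's progress is the share made of its change in Wiberg bond order from end to end of the path; the energies, electronic, in the gas phase, at B3LYP-D3(BJ)/def2-SVP, count from the minimum at the reactant end of the path. The barrier comes to 44.0 kcal/mol, the reaction energy to +24.8 kcal/mol. The saddle point in numbers: C2-N1 1.83 Å (bond order 0.51) and N4-N7 2.12 Å (bond order 0.36). At the saddle point the two breaking bonds have come 68% of their way on the mean; its class, 74 steps computed alike, has a median of 68%, with eight of ten from 67% to 71%: this step lies at that median. Halved at the median of their reaction energies, +20.4 kcal/mol, these steps show a median of 68% at the saddle points of the less uphill half and of 69% in the other half: within a point of each other: in this class the two halves do not part; this step is of the more uphill half. Its class beside two others computed alike, in the order of their median reaction energies; each gives that median and the median of how far the bonds have come at the saddle points: an allylboration of an aldehyde, 67 steps: -36.4 kcal/mol, 38%; a Wolff rearrangement, 90 steps: -23.2 kcal/mol, 40%; this step's class, 74 steps: +20.4 kcal/mol, 68%. On a next step of this step's class allow for 3 points to either side of the class's median: eight of ten or more of its steps lie within that. At the more reliable ωB97M-V/def2-TZVP the median reaction energy for the Wolff rearrangement would be about -33 kcal/mol in place of -23.2 kcal/mol.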